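Student: When this sulfur compound meets this imine and a ring closes, which bonds change, where does the transition state lie and how high is the barrier?

Tutor: Good question, and we can take it slowly, from the structures. Here is the step as drawn: `COC(=O)C[C:7]#[N+:6][S-:9].FC(F)(F)[N:4]=[CH2:2]>>COC(=O)C[C:7]1=[N:6][S:9][CH2:2][N:4]1C(F)(F)F`. Two bonds have to be made, C7-N4 and S9-C2, and no bond is drawn as breaking. Read the left-hand species atom by atom: C7 is triple-bonded to N6, N6 is bonded to S9, and the drawing places a formal positive charge on N6 and a formal negative charge on S9. C7 also carries a methylene group, and that group leads on to the ester group. In its partner, N4 is double-bonded to C2, a methylene end, and N4 carries the trifluoromethyl group. So the chain of C7, N6 and S9 has two ends, the pair N4 and C2 has two ends, and the new bonds tie these ends to each other. Bonds already in place change as well: C7-N6 is drawn triple on the left and double on the right, and N4-C2 drops to a single bond. The molecule on the right holds a five-membered ring, with the trifluoromethyl group on a ring nitrogen and the methylene group of the ester side chain on a ring carbon.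

The step drawn here, read from left to right, is a 1,3-dipolar cycloaddition of a nitrile sulfide to an imine.

Now we follow the path from the left end. Unless the sentence names something else, read every energy as electronic energy at B3LYP-D3(BJ)/def2-SVP in the gas phase and every barrier as measured from the complex of the two partners. By bond order is meant the Wiberg bond order in the IAO basis, by charge the IAO charge. The path runs in one stage.

Take the pairs C7 with N4 and S9 with C2 in the calculation: once 3% of the stretch of the path in which the bonds change lies behind, the electronic energy at B3LYP-D3(BJ)/def2-SVP in the gas phase has come to 1.8 kcal/mol above the complex of the two partners; C7-N4 measures 2.67 Å (bond order 0.04), S9-C2 measures 2.83 Å (0.14).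

Where does the transition state lie? The transition state comes at 39% of the stretch of the path in which the bonds change. Is that transition state early or late, judged by the bond orders? Early or late is judged here by the bond orders: on average the two forming bonds have come 30% of their way at the transition state (early under 40%, late over 60%), which makes it early; the place on the way, in per cent of the stretch, is a second measure. How high does it stand? In the calculation the transition state carries a 6.7 kcal/mol barrier in electronic energy above the complex of the two partners at B3LYP-D3(BJ)/def2-SVP in the gas phase. Beside it stands an 8.0 kcal/mol barrier in electronic energy above the complex of the two partners at ωB97M-V/def2-TZVP//B3LYP-D3(BJ)/def2-SVP in the gas phase.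

Look again at C7, N4, S9 and C2: once 76% of the stretch of the path in which the bonds change lies behind, the electronic energy at B3LYP-D3(BJ)/def2-SVP in the gas phase has come to 13.9 kcal/mol below the complex of the two partners; C7-N4 measures 1.63 Å (bond order 0.84), S9-C2 measures 2.16 Å (0.81).

The path goes on beyond the point at 76% of that stretch: the energy there is still 19.3 kcal/mol above the minimum at the product end of the path. The calculation gives the step a -33.2 kcal/mol reaction energy in electronic energy between the minima at the two ends of the path at B3LYP-D3(BJ)/def2-SVP in the gas phase.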